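The path starts at its reactant end, where every bond is still as drawn: `C[C@:4]1(C2OCCO2)[CH:6]=[CH:9][CH2:1]1>>C/[C:4](C1OCCO1)=[CH:6]\[CH:9]=[CH2:1]`.

As drawn, from left to right, this step is an electrocyclic ring opening of a cyclobutene.

What is the starting molecule? It is a cyclobutene, `C[C@:4]1(C2OCCO2)[CH:6]=[CH:9][CH2:1]1`, with a four-membered carbon ring made of C4, C6, C9 and C1. C6 and C9 share the ring's one double bond, and the other three ring bonds are single. C6 and C9 each carry one hydrogen, and C1 carries two. C4 and C1 are the two saturated ring carbons, and they are bonded directly to each other.

What stands on the reacting atoms? All the substitution sits on C4. That carbon bears a methyl group and a second ring. This second ring has five members, three carbons and two oxygens, and it is attached through the carbon that lies between the two oxygens, so both oxygens stand two bonds from C4. C4 has no hydrogen and four different neighbours, and it is a stereocentre with the configuration as drawn. C1, C6 and C9 bear hydrogen alone.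

Which bonds change? C4-C1 breaks, and this is the one bond that breaks, so the four-membered ring opens at that point. C4-C6 rises to a double bond. C9-C1 rises to a double bond. C6-C9 drops to a single bond. The hydrogens stay on their carbons, and the four carbons stay linked in the same sequence, now as an open chain.

What comes out at the other end? The product is the diene `[CH2:1]=[CH:9]/[CH:6]=[C:4](\C)C1OCCO1`, with the chain C4, C6, C9, C1 and a double bond at each end of it. C1 has become a methylene end. C4 now has three neighbours, so the stereocentre is gone, and it still carries the methyl group and the five-membered ring, whose own bonds stay as they were. As drawn, the methyl group and C9 stand on the same side of the C4-C6 double bond.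

How far along the path does the saddle point of this step lie, and where does that place it among the steps of its class?

At B3LYP-D3(BJ)/def2-SVP in the gas phase: electronic energies, counted from the minimum at the reactant end of the path; a bond's progress is the share made of its change in Wiberg bond order between the path's two ends. The barrier comes to 38.6 kcal/mol, the reaction energy to -9.1 kcal/mol. At the saddle point C4-C1 measures 2.21 Å (bond order 0.55).

The 210 steps of its class, computed alike, have a median of 45% for how far the breaking bond has come at the saddle point, and eight of ten lie between 41% and 49%; here it is 47%: this step lies inside that span. Of these steps the half with a reaction energy of -9.5 kcal/mol or under has its saddle points at a median of 46%, the other half at 43%: 3 points apart, the more downhill half the further along, but step by step no tie bears it out (a correlation of +0.08 between reaction energy and progress): in this class the two halves do not part clearly; this step is of the less downhill half. Three classes, computed alike and ordered by their median reaction energies, each with that median and, behind it, the median of how far the bonds have come at its saddle points: a 1,3-dipolar cycloaddition of an azomethine imine to an alkene, 120 steps: -37.5 kcal/mol, 31%; a Claisen-type [3,3]-sigmatropic rearrangement of an allyl vinyl or allyl aryl ether, sulfide or amine, 2,117 steps: -16.3 kcal/mol, 44%; this step's class, 210 steps: -9.5 kcal/mol, 45%. Eight of ten or more of the steps of this step's class keep within 4 points of its median; allow for as much on a next step of the class.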